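Which bonds have to be made and broken, and between which labelled atoms, in `C[C:7]#[N+:5][N-:2][C:4](C1CCC1)=[CH2:1]>>C[C:7]1=[N:5][N:2]=[C:4](C2CCC2)[CH2:1]1`? The step drawn here, read from left to right, is a 1,5-electrocyclisation of an N-vinyl nitrile imine.

One bond forms: C7-C1. None breaks outright in the structures as drawn. The other changes are changes of order. N2-C4 rises to a double bond. C4-C1 drops to a single bond. C7-N5, a triple bond on the left of the arrow, is a double bond on the right.

What is the reactant? It is an open chain whose two ends are C7 and C1, with N5, N2 and C4 lying between them in that sequence. The molecule is neutral overall, yet it carries two formal charges on neighbouring nitrogens: a positive charge on N5 and a negative charge on N2. N2 is bonded to N5 on one side and to C4 on the other.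

What sits at these chain atoms? C7 bears a methyl group and has its triple bond to N5. C4 bears a cyclobutyl group, a four-membered carbon ring, and none of the bonds of that ring changes. C1 is a terminal methylene with two hydrogens, double-bonded to C4.

What is new in the product? A neutral five-membered ring, closed by C7-C1, in which both formal charges are gone. C1 is now a ring methylene joined to C4 and C7, and the methyl and cyclobutyl groups stand on the two ring carbons that flank it.

On geometries from B3LYP-D3(BJ)/def2-SVP throughout: electronic energies in the gas phase, with barriers from the reactant at its lowest located minimum. At B3LYP-D3(BJ)/def2-SVP this step's barrier is 17.6 kcal/mol, at ωB97M-V/def2-TZVP 14.6 kcal/mol: a move by -3.0 kcal/mol. For that change the class's median is -3.3 kcal/mol over 99 steps computed alike; eight of ten lie between -4.6 kcal/mol and -2.9 kcal/mol; this step lies inside that span. A next step of this class computed alike: its barrier at B3LYP-D3(BJ)/def2-SVP plus the class's median, give or take 1.3 kcal/mol, is what to expect at ωB97M-V/def2-TZVP: it held in eight of ten or more of these steps. For this step the sum is 14.3 kcal/mol and the barrier at ωB97M-V/def2-TZVP 14.6 kcal/mol: 0.3 kcal/mol apart, within the allowance; without the median added the miss is 3.0 kcal/mol; this step is itself among the 99 steps counted.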